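The question: what does "the barrier" of the step `[CH3:8][OH:4].FC(F)(F)[C:6](C1CCCC1)=[O:7]>>[CH2:8]=[O:4].FC(F)(F)[C@@H:6](C1CCCC1)[OH:7]` mean, and how high is it? H8-C6 and H4-O7 have to form, and H8-C8 and O4-H4 have to break. C8-O4 rises to a double bond, and C6-O7 drops to a single bond. The step drawn here, read from left to right, is an uncatalysed transfer of two hydrogens from an alcohol to a carbonyl group. Read from the structures, H8 passes from C8 to C6 and H4 passes from O4 to O7; C6 carries the trifluoromethyl group and a cyclopentyl ring.

Three things stay open. How high does the saddle point stand above the separated molecules? How does that figure move from one kind of energy to the next? And how does it move with the level and the medium?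

To fix the terms, what follows is electronic energy at ωB97M-V/def2-TZVP on geometries from B3LYP-D3(BJ)/def2-SVP in the gas phase, with each barrier counted from the separated molecules, wherever nothing else is named. On that footing the calculation finds a barrier that comes to 27.6 kcal/mol above the separated molecules, in electronic energy at ωB97M-V/def2-TZVP//B3LYP-D3(BJ)/def2-SVP in the gas phase.

Now the kinds of energy, taken one at a time from the bare electronic energy. The zero-point correction brings a barrier that comes to 25.1 kcal/mol above the separated molecules, in electronic energy with zero-point energy at ωB97M-V/def2-TZVP//B3LYP-D3(BJ)/def2-SVP in the gas phase. Enthalpy stands next, with a barrier that comes to 24.0 kcal/mol above the separated molecules, in enthalpy at ωB97M-V/def2-TZVP//B3LYP-D3(BJ)/def2-SVP in the gas phase. The free energy of activation is the difference in Gibbs free energy between the saddle point and the separated reactants, at a given temperature and standard state. In the harmonic treatment the step shows a barrier that comes to 37.8 kcal/mol above the separated molecules, in free energy (harmonic, 1 atm) at ωB97M-V/def2-TZVP//B3LYP-D3(BJ)/def2-SVP in the gas phase. With the low modes treated apart, the step shows a barrier that comes to 37.8 kcal/mol above the separated molecules, in free energy (low modes after Grimme, 1 atm) at ωB97M-V/def2-TZVP//B3LYP-D3(BJ)/def2-SVP in the gas phase. The other standard state brings a barrier that comes to 35.9 kcal/mol above the separated molecules, in free energy (harmonic, 1 M) at ωB97M-V/def2-TZVP//B3LYP-D3(BJ)/def2-SVP in the gas phase. That same standard state with the low modes treated apart brings a barrier that comes to 35.9 kcal/mol above the separated molecules, in free energy (low modes after Grimme, 1 M) at ωB97M-V/def2-TZVP//B3LYP-D3(BJ)/def2-SVP in the gas phase.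

Next, the structures stay and the method for the energy is exchanged. In the calculation, one set of structures, the saddle point and the minima on both sides as optimised at B3LYP-D3(BJ)/def2-SVP, gives a barrier in electronic energy above the separated molecules in the gas phase of 18.1 kcal/mol at B3LYP-D3(BJ)/def2-SVP, 26.5 kcal/mol at M06-2X/6-311+G(d,p), 24.4 kcal/mol at M06-2X/6-31G(d), 27.0 kcal/mol at ωB97X-D/def2-TZVP and 27.6 kcal/mol at ωB97M-V/def2-TZVP. Taken one by one, going from B3LYP-D3(BJ)/def2-SVP to M06-2X/6-31G(d)//B3LYP-D3(BJ)/def2-SVP, in electronic energy in the gas phase, raises the barrier, counted from the separated molecules, by 6.3 kcal/mol. Next, going from B3LYP-D3(BJ)/def2-SVP to M06-2X/6-311+G(d,p)//B3LYP-D3(BJ)/def2-SVP, in electronic energy in the gas phase, raises the barrier, counted from the separated molecules, by 8.4 kcal/mol. Then, going from B3LYP-D3(BJ)/def2-SVP to ωB97X-D/def2-TZVP//B3LYP-D3(BJ)/def2-SVP, in electronic energy in the gas phase, raises the barrier, counted from the separated molecules, by 8.9 kcal/mol.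

Four continuum media remain to be placed. In the first case, going from the gas phase to a conductor-like polarizable continuum model of acetonitrile at B3LYP-D3(BJ)/def2-SVP, in electronic energy, raises the barrier, counted from the separated molecules, by 2.2 kcal/mol. In the second, going from the gas phase to the SMD (solvation model based on density) continuum model of acetonitrile at B3LYP-D3(BJ)/def2-SVP, in electronic energy, raises the barrier, counted from the separated molecules, by 1.2 kcal/mol. In the third, going from the gas phase to a conductor-like polarizable continuum model of toluene at B3LYP-D3(BJ)/def2-SVP, in electronic energy, raises the barrier, counted from the separated molecules, by 1.3 kcal/mol. In the fourth, going from the gas phase to the SMD (solvation model based on density) continuum model of toluene at B3LYP-D3(BJ)/def2-SVP, in electronic energy, moves the barrier, counted from the separated molecules, by 0.9 kcal/mol: the two values count as about the same.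

Where does the step lead once the saddle point is passed? The step has a -0.4 kcal/mol reaction energy between the minima at the two ends of the path, in electronic energy at B3LYP-D3(BJ)/def2-SVP in the gas phase. The path closes with a -1.3 kcal/mol reaction energy between the minima at the two ends of the path, in electronic energy at ωB97M-V/def2-TZVP//B3LYP-D3(BJ)/def2-SVP in the gas phase.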